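`O=[C:9]=[CH2:5].C=[CH:6][C:8](=O)C#N`

Bonds to make: C5-C8 and C9-C6. Bond to break: C8-C6. And C5-C9 drops to a single bond, in the same step.

Start from the drawings. In `O=[C:9]=[CH2:5]`, C9 is the carbon that holds the oxygen and C5 is the methylene end. In `C=[CH:6][C:8](=O)C#N`, C8 carries the carbonyl oxygen and the cyano group and is joined directly to C6, which keeps its double bond to the terminal methylene. In `C=[CH:6][C:9](=O)[CH2:5][C:8](=O)C#N`, that direct link is gone: C6 is bonded to C9, C9 to C5, C5 to C8. So the two carbons of the small molecule end up inserted between C6 and C8. The cyano group stays on C8, and the chain now has two carbonyl groups with C5 between them. At the saddle point the reacting atoms C5, C8, C6 and C9 form a ring of four atoms.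

That saddle point and the minima on both sides were optimised at B3LYP-D3(BJ)/def2-SVP; every other level here is a single point on those structures. How high is the saddle point above the two separated molecules at the level that found it? What do B3LYP/def2-SVP and ωB97M-V/def2-TZVP give on those structures, and how far does each number sit from the first?

Bookkeeping for everything below: barriers are counted from the separated molecules; unless something else is named they are given in electronic energy, in the gas phase, at B3LYP-D3(BJ)/def2-SVP.

In the calculation, the level that produced the structures gives a 50.0 kcal/mol barrier in electronic energy above the separated molecules at B3LYP-D3(BJ)/def2-SVP in the gas phase. The first single point comes to a 55.2 kcal/mol barrier in electronic energy above the separated molecules at B3LYP/def2-SVP//B3LYP-D3(BJ)/def2-SVP in the gas phase. The second single point gives a 50.8 kcal/mol barrier in electronic energy above the separated molecules at ωB97M-V/def2-TZVP//B3LYP-D3(BJ)/def2-SVP in the gas phase.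

Now the gaps, in the same order. Set against B3LYP-D3(BJ)/def2-SVP, B3LYP/def2-SVP//B3LYP-D3(BJ)/def2-SVP raises the barrier, counted from the separated molecules, by 5.1 kcal/mol, both in electronic energy in the gas phase. For the remaining level, set against B3LYP-D3(BJ)/def2-SVP, ωB97M-V/def2-TZVP//B3LYP-D3(BJ)/def2-SVP moves the barrier, counted from the separated molecules, by 0.7 kcal/mol, which counts as about the same, both in electronic energy in the gas phase.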